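Let us put the starting molecule on the board, `C[C:4](C(N)[CH2:5][OH:6])=[O:7]`, and read what sits where. C4 is a ketone carbon: it carries a methyl group, the double bond to O7, and a bond to the central carbon that bears the amino group. On the other side of that central carbon stands C5, a methylene carbon with the hydroxyl oxygen O6 on it. H5 is one of the hydrogens on C5, and H6 is the hydroxyl hydrogen on O6.

Now the product, `C[CH:4](C(N)[CH:5]=[O:6])[OH:7]`. Here C5 is an aldehyde carbon and C4 is a carbinol carbon, so the two oxygen functions have traded their oxidation states across the amino-bearing carbon. We read the bond changes off the two drawings. C5-H5 breaks and C4-H5 forms. O6-H6 breaks and O7-H6 forms. C5-O6 rises to a double bond, and C4-O7 drops to a single bond. Two hydrogens cross from one end of the molecule to the other in the same step, one from carbon to carbon, one from oxygen to oxygen. At the saddle point the reacting atoms form a ring of six atoms: C4, H5, C5, O6, H6 and O7.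

What do we want to know about such a step? How high is its barrier, and how does that number depend on the level at which we evaluate it? The saddle point and the minima on both sides are optimised at one level, and every other level is a single point on those structures. Let us fix our convention before any energy goes on the board: the level is B3LYP-D3(BJ)/def2-SVP in the gas phase and the energies are given in electronic energy, unless something else is named; a barrier is counted from the minimum at the reactant end of the path.

We begin with the dispersion term, staying with the same basis set: at B3LYP-D3(BJ)/def2-SVP, in electronic energy, the D3(BJ) dispersion term moves the barrier, counted from the minimum at the reactant end of the path, by 0.1 kcal/mol, which counts as about the same. Then we change level, and going from B3LYP-D3(BJ)/def2-SVP to M06-2X/def2-TZVP//B3LYP-D3(BJ)/def2-SVP, in electronic energy in the gas phase, raises the barrier, counted from the minimum at the reactant end of the path, by 2.3 kcal/mol. For the remaining level on our board, going from B3LYP-D3(BJ)/def2-SVP to ωB97M-V/def2-TZVP//B3LYP-D3(BJ)/def2-SVP, in electronic energy in the gas phase, raises the barrier, counted from the minimum at the reactant end of the path, by 2.2 kcal/mol.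

Now we write the barriers themselves in one line, level by level: keeping the structures of the saddle point and of the minima on both sides as B3LYP-D3(BJ)/def2-SVP gave them, the barrier in electronic energy above the minimum at the reactant end of the path in the gas phase is 53.3 kcal/mol at B3LYP-D3(BJ)/def2-SVP, 53.4 kcal/mol at B3LYP/def2-SVP, 55.6 kcal/mol at M06-2X/def2-TZVP and 55.5 kcal/mol at ωB97M-V/def2-TZVP.

Where does the product minimum lie relative to the reactant minimum? At the geometry's own level we find a reaction energy of 4.6 kcal/mol in electronic energy between the minima at the two ends of the path at B3LYP-D3(BJ)/def2-SVP in the gas phase. Leaving the dispersion term out, we have a reaction energy of 4.7 kcal/mol in electronic energy between the minima at the two ends of the path at B3LYP/def2-SVP//B3LYP-D3(BJ)/def2-SVP in the gas phase. The next single point yields a reaction energy of 4.1 kcal/mol in electronic energy between the minima at the two ends of the path at M06-2X/def2-TZVP//B3LYP-D3(BJ)/def2-SVP in the gas phase. The final entry on the board is a reaction energy of 4.0 kcal/mol in electronic energy between the minima at the two ends of the path at ωB97M-V/def2-TZVP//B3LYP-D3(BJ)/def2-SVP in the gas phase.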